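A: The forecaster saw only the drawn structures, the bonds that change, the boat shape of the ring and the level of theory. It saw no length, no bond order and no energy.
B: What do the structures show?
A: The reactant is `O=C(C(F)(F)F)/[CH:7]=[CH:4]\[CH2:8][O:6][CH:3]=[CH2:5]`, the product `O=C(C(F)(F)F)[C@H:7]([CH2:5][CH:3]=[O:6])[CH:4]=[CH2:8]`. An oxygen atom, O6, links a vinyl group and an allyl chain. C7 carries the trifluoroacetyl group. C5-C7 forms and O6-C8 breaks. The reacting atoms form a ring of six atoms.
B: And the bonds in between?
A: C3-O6 rises to a double bond, as does C8-C4. C5-C3 drops to a single bond, and C4-C7 does likewise.
B: How did the forecaster argue about the two lengths?
A: The forecaster reasoned that C5 is the electron-rich end and, mistakenly, that the trifluoroacetyl group makes C7 an acceptor, when in fact that group makes the far carbon, C4, the electrophilic one. It reasoned from that mistaken premise that bond making between C5 and C7 should run ahead of the cleavage at oxygen. The forming bond was expected to be fairly short, and the breaking bond was expected to be somewhat longer.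
B: And the barrier?
A: The forecaster pictured a barrier like that of the parent rearrangement as its starting point. It thought the boat would add some cost and that the acceptor on C7 would take some away. It also expected a cost from the enone conjugation given up and from the rotors frozen in the ring.
B: Where on the path would the saddle point lie?
A: The forecaster judged that it would be neither on the reactant side nor on the product side.
B: Then the geometry. What of the new carbon-carbon bond?
A: The optimised saddle point has C5-C7 measuring 2.50 Å at the transition state, against C5-C7 measuring 1.54 Å at the product end of the path. For this distance, the blind forecast of 2.12 Å for C5-C7 at the transition state was 0.38 Å too short.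
B: And the bond to oxygen?
A: It starts with O6-C8 measuring 1.41 Å at the reactant end of the path, and the calculation finds O6-C8 measuring 2.03 Å at the transition state. The forecast of 2.22 Å for O6-C8 was 0.19 Å too long.
B: How far have the two bonds come?
A: A word on the scheme: the bond orders are of Wiberg's kind, in the IAO basis and the charges are IAO charges, at B3LYP-D3(BJ)/def2-SVP. By that count C5-C7 has made 26% of its change in bond order at the transition state, and O6-C8 has made 64% of its change in bond order. The forecast that bond making would run ahead of the cleavage at oxygen does not hold.
B: And their average?
A: Here on average the two forming and breaking bonds stand at 45% of their change in bond order. On the place of the saddle point, the blind forecast that the transition state would be central holds: the saddle point is central.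
B: How high is it?
A: The convention comes with it: unless something else is named, an energy here is a free energy (low modes after Grimme, 1 M) at B3LYP-D3(BJ)/def2-TZVP on geometries from B3LYP-D3(BJ)/def2-SVP in the gas phase, and a barrier is counted from the minimum at the reactant end of the path. This step's numbers are for its boat transition state, which lies above the chair. The climb comes out as a barrier in free energy (low modes after Grimme, 1 M) above the minimum at the reactant end of the path at B3LYP-D3(BJ)/def2-TZVP//B3LYP-D3(BJ)/def2-SVP in the gas phase that comes to 31.7 kcal/mol. As to that height, the blind forecast of 29.0 kcal/mol for the barrier in free energy (low modes after Grimme, 1 M) above the minimum at the reactant end of the path at B3LYP-D3(BJ)/def2-TZVP//B3LYP-D3(BJ)/def2-SVP in the gas phase was 2.7 kcal/mol too low. For steps of this kind the more reliable ωB97M-V/def2-TZVP puts the barrier about 8 kcal/mol higher than B3LYP-D3(BJ)/def2-TZVP does.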